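Bonds to make and break in `CC(C)(C)[C@@H:4]1[CH:1]=[CH:5][CH2:6][N:2]=[N:9]1>>CC(C)(C)/[CH:4]=[CH:1]\[CH:5]=[CH2:6].[N:2]#[N:9]`: two to break, C4-N9 and C6-N2, and no new pair of atoms gets joined.

As drawn, from left to right, this step is a retro-Diels-Alder loss of dinitrogen from a 3,6-dihydropyridazine to a diene.

The reactant is a six-membered ring of four carbons and two nitrogens, running C4, C1, C5, C6, N2, N9 and back to C4. N2-N9 is drawn as a double bond, and C1-C5 is the ring's one carbon-carbon double bond. C4 and C6 are the two saturated ring carbons, each bonded to one nitrogen and to one alkene carbon. C6 is a plain methylene. C4 bears one hydrogen and the tert-butyl group, the only substituent on the ring, and it is the one stereocentre, drawn with a defined configuration. C1 and C5 carry one hydrogen each. The two nitrogens carry no hydrogen, and nothing in the molecule has a formal charge.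

C4-N9 breaks on the substituted side and C6-N2 breaks on the methylene side, so the ring opens at both carbon-nitrogen bonds. N2-N9 rises to a triple bond, and that pair of atoms is the dinitrogen product. The other product is an open-chain diene: C4-C1 and C5-C6 are its new double bonds, and C1-C5 drops to a single bond between them. C4 is now an alkene carbon bearing the tert-butyl group and one hydrogen, so the stereocentre is gone, and C6 is a terminal methylene. The C4-C1 double bond is drawn cis, with the tert-butyl group and C5 on the same side.

Gas phase, electronic energies, barriers from the reactant at its lowest located minimum; the geometries come from B3LYP-D3(BJ)/def2-SVP.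

At B3LYP/def2-SVP this step's barrier is 16.4 kcal/mol, at B3LYP-D3(BJ)/def2-SVP 16.4 kcal/mol: a move by 0.0 kcal/mol.

Of its class 326 steps are computed alike: for them that move has a median of -0.2 kcal/mol, and eight of ten lie between -0.8 kcal/mol and +0.4 kcal/mol: this step lies inside that span.

The class's median move, -0.2 kcal/mol, is small: what counts on a next step of this class computed alike is the allowance: the barrier at B3LYP/def2-SVP with the median added came within 0.6 kcal/mol of the barrier at B3LYP-D3(BJ)/def2-SVP in eight of ten or more of these steps.

For this step the sum is 16.2 kcal/mol and the barrier at B3LYP-D3(BJ)/def2-SVP 16.4 kcal/mol: 0.2 kcal/mol apart, within the allowance.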